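`Fc1c(F)c(F)c([N:6]=[N+:8]=[N-:3])c(F)c1F.O=C1OC[CH:9]=[CH:7]1`

What do people mean by the barrier of this step, when one saddle point can carry several numbers?

Start with the ring of five atoms in which the bonds change: N6, N8 and N3 of the azide, with C7 and C9 of the alkene. The reaction as drawn is `Fc1c(F)c(F)c([N:6]=[N+:8]=[N-:3])c(F)c1F.O=C1OC[CH:9]=[CH:7]1>>O=C1OC[C@H:9]2[N:6](c3c(F)c(F)c(F)c(F)c3F)[N:8]=[N:3][C@@H:7]12`. As drawn, from left to right, this step is a 1,3-dipolar cycloaddition of an azide to an alkene. N6 carries the fluorinated aryl ring and N3 is the free end of the azide. C7 stands next to the carbonyl carbon, and C9 next to the ring methylene. Two new bonds form, N6-C9 and N3-C7. N6-N8 drops to a single bond, and so does C9-C7.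

Now the open questions. From which point is the climb to the saddle point counted? How high is it from there? What becomes of the number when the method changes on the same structures, and when a continuum medium is placed around them?

We need a convention before any number. Unless something else is named, an energy here is an electronic energy at ωB97M-V/def2-TZVP on geometries from B3LYP-D3(BJ)/def2-SVP in the gas phase and a barrier is counted from the separated molecules. The calculation gives the step a barrier that comes to 18.2 kcal/mol in electronic energy above the separated molecules at ωB97M-V/def2-TZVP//B3LYP-D3(BJ)/def2-SVP in the gas phase.

Now move the zero. The two partners also form a complex, a minimum of its own at the reactant end of the path. In the calculation, the same saddle point has a barrier that comes to 27.2 kcal/mol in electronic energy above the complex of the two partners at ωB97M-V/def2-TZVP//B3LYP-D3(BJ)/def2-SVP in the gas phase.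

How far apart do the two zeros lie with the method that made the geometries? That method gives the step a barrier that comes to 12.6 kcal/mol in electronic energy above the separated molecules at B3LYP-D3(BJ)/def2-SVP in the gas phase. Counted from the complex of the two partners the barrier in electronic energy at B3LYP-D3(BJ)/def2-SVP in the gas phase is 11.7 kcal/mol higher than counted from the separated molecules. Keep basis-set superposition in mind: with a double-zeta basis, partners that sit close use each other's basis functions, so the complex and the saddle point both come out a few kcal/mol too low relative to the separated molecules.

Next, leave the zero alone and change the method. Keeping the structures of the saddle point and of the minima on both sides as B3LYP-D3(BJ)/def2-SVP gave them, the barrier in electronic energy above the separated molecules in the gas phase is 12.6 kcal/mol at B3LYP-D3(BJ)/def2-SVP, 19.0 kcal/mol at B3LYP/6-31G(d), 15.8 kcal/mol at M06-2X/6-31G(d), 20.8 kcal/mol at ωB97X-D/def2-TZVP and 18.2 kcal/mol at ωB97M-V/def2-TZVP. Each alternative can also be read as a shift from the method of the geometries. To begin with, in electronic energy in the gas phase, the change from B3LYP-D3(BJ)/def2-SVP to B3LYP/6-31G(d)//B3LYP-D3(BJ)/def2-SVP raises the barrier, counted from the separated molecules, by 6.4 kcal/mol. Next, in electronic energy in the gas phase, the change from B3LYP-D3(BJ)/def2-SVP to M06-2X/6-31G(d)//B3LYP-D3(BJ)/def2-SVP raises the barrier, counted from the separated molecules, by 3.2 kcal/mol. Then, in electronic energy in the gas phase, the change from B3LYP-D3(BJ)/def2-SVP to ωB97X-D/def2-TZVP//B3LYP-D3(BJ)/def2-SVP raises the barrier, counted from the separated molecules, by 8.2 kcal/mol.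

Last comes the medium, with two continuum models for each of two solvents. For one solvent, the barrier, counted from the separated molecules, moves by 0.4 kcal/mol on the way from the gas phase into a conductor-like polarizable continuum model of acetonitrile, at B3LYP-D3(BJ)/def2-SVP, in electronic energy: the two values count as about the same, and the barrier, counted from the separated molecules, moves by 0.8 kcal/mol on the way from the gas phase into the SMD (solvation model based on density) continuum model of acetonitrile, at B3LYP-D3(BJ)/def2-SVP, in electronic energy: the two values count as about the same. For the other, the barrier, counted from the separated molecules, moves by 0.3 kcal/mol on the way from the gas phase into a conductor-like polarizable continuum model of toluene, at B3LYP-D3(BJ)/def2-SVP, in electronic energy: the two values count as about the same, and the barrier, counted from the separated molecules, moves by 0.2 kcal/mol on the way from the gas phase into the SMD (solvation model based on density) continuum model of toluene, at B3LYP-D3(BJ)/def2-SVP, in electronic energy: the two values count as about the same.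

Where does the step lead? It leads to the closed ring of the product. The step has a reaction energy of -9.2 kcal/mol in electronic energy between the minima at the two ends of the path at B3LYP-D3(BJ)/def2-SVP in the gas phase. It also has a reaction energy of -14.6 kcal/mol in electronic energy between the minima at the two ends of the path at ωB97M-V/def2-TZVP//B3LYP-D3(BJ)/def2-SVP in the gas phase.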